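Which bonds have to be made and broken in `CC(C)[N:9]([C:1](C)=[O:2])[Si:7](C)(C)C>>CC(C)/[N:9]=[C:1](\C)[O:2][Si:7](C)(C)C`? You have one bond to make, Si7-O2, and one to break, Si7-N9. The step drawn here, read from left to right, is a 1,3-shift of a silyl group from nitrogen to oxygen. Now read the two molecules, one side at a time. What stands on the left? The molecule `C[C:1](=[O:2])[N:9](C(C)C)[Si:7](C)(C)C` is an amide: C1 carries a methyl group and a double bond to O2, and its third partner is N9. Look at N9 and you count three partners: C1, an isopropyl group and Si7. What hangs on that silicon? Three methyl groups, which make it a trimethylsilyl group. And what stands on the right? The molecule `C/[C:1](=[N:9]\C(C)C)[O:2][Si:7](C)(C)C` is a silyl imidate. There N9 has two partners, C1 and the isopropyl group, and O2 has two as well, C1 and Si7. What happens to the bonds around C1? You have to redraw them: N9-C1 rises to a double bond, and C1-O2 drops to a single bond. Left and right are isomers, the same atoms in a new connection.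

The comparison is of electronic energies in the gas phase; by reaction energy is meant the difference between the reactant and the product, each at its lowest located minimum; the geometries come from B3LYP-D3(BJ)/def2-SVP and stay the same at both levels. At B3LYP-D3(BJ)/def2-SVP this step's reaction energy is 0.2 kcal/mol; at ωB97M-V/def2-TZVP it is -1.7 kcal/mol, a shift of -1.9 kcal/mol; the reaction energy's sign turns between the two levels. In this class, with 198 steps counted, the shift has its median at -1.7 kcal/mol; -2.9 kcal/mol to -1.3 kcal/mol holds eight of ten; this step is among those counted and lies inside that span. On a further step of the class, the reaction energy at ωB97M-V/def2-TZVP is estimated as the one at B3LYP-D3(BJ)/def2-SVP less 1.7 kcal/mol, give or take 1.2 kcal/mol, that span's farthest reach from its median; what the margin covers is the shift's spread among the counted steps, not the error of either level. This step by the rule: 0.2 kcal/mol less 1.7 kcal/mol comes to -1.5 kcal/mol; at ωB97M-V/def2-TZVP the calculation gives -1.7 kcal/mol; the difference, 0.2 kcal/mol, is inside the margin.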